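The forecaster looked at `[H]/[N:6]=[C:9](/C)CC.C[CH2:2][CH2:5][NH2:1]>>[NH:1]=[CH2:5].CC[C:9](C)([NH2:6])[CH2:2]C`. The forecaster thought of a group transfer of the ene type, with an alkyl group migrating in place of a hydrogen. I name the two molecules next. Partner A is `C[CH2:2][CH2:5][NH2:1]`, which bears N1, C2, C5 and H1, and partner B is `[H]/[N:6]=[C:9](/C)CC`, which bears N6 and C9. I read the changes off the drawing. Two bonds form, C2-C9 and H1-N6. Two bonds break, C5-C2 and N1-H1. C5-N1 rises to a double bond. C9-N6 drops to a single bond.

Back to the forecaster's reasoning. The forecaster pictured a cyclic transition state through N1, H1, N6, C9, C2 and C5. It reasoned that carbon would be a poor migrating centre for such a shift. The forecaster argued that C2 would have to bond to C5 and C9 at once. Both of those distances should be long. That should push the barrier far above that of an ordinary ene reaction. The hydrogen shift between the two nitrogens should be the easy part. H1 was expected to sit roughly midway between N1 and N6, with H1-N6 still long. C5-C2 was expected to be clearly stretched. The forecaster reasoned that the step would be close to balanced in energy, since one imine would be traded for another. It concluded that a balanced, cyclic transition state would be central.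

Now I turn to the calculation. I settle the overall course now. The path runs in one stage.

How high is the climb? For the energies, barriers are counted from the complex of the two partners; unless something else is named they are given in electronic energy, in the gas phase, at B3LYP-D3(BJ)/def2-SVP. The calculation offers a barrier of 86.6 kcal/mol in electronic energy above the complex of the two partners at ωB97M-V/def2-TZVP//B3LYP-D3(BJ)/def2-SVP in the gas phase. Beside it stands a barrier of 84.6 kcal/mol in electronic energy above the complex of the two partners at M06-2X/def2-TZVP//B3LYP-D3(BJ)/def2-SVP in the gas phase. The number I carry forward is a barrier of 78.3 kcal/mol in electronic energy above the complex of the two partners at B3LYP-D3(BJ)/def2-SVP in the gas phase. The blind forecast of 60.0 kcal/mol for the barrier in electronic energy above the complex of the two partners at B3LYP-D3(BJ)/def2-SVP in the gas phase came out 18.3 kcal/mol too low.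

Who pays for the climb? I split it between the partners. The electronic distortion energy of partner B at B3LYP-D3(BJ)/def2-SVP in the gas phase, 12.9 kcal/mol, is smaller than that of partner A, 134.7 kcal/mol. Against those costs stands an electronic interaction energy of -76.1 kcal/mol between the two distorted partners at the transition state at B3LYP-D3(BJ)/def2-SVP in the gas phase. The path closes with a reaction energy in electronic energy between the minima at the two ends of the path at B3LYP-D3(BJ)/def2-SVP in the gas phase that comes to 10.1 kcal/mol. At this level and between these minima, the step lies further uphill than the near balance that the forecaster expected.

Next I take the geometry, one bond at a time. I begin with the carbon-carbon bond that breaks. The path opens with C5-C2 at 1.54 Å at the reactant end of the path. The saddle point has C5-C2 at 2.28 Å at the transition state. The forecast of 2.15 Å for C5-C2 came out 0.13 Å too short, which counts as a hit.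

I move on to the nitrogen-hydrogen bond that forms. The path ends with H1-N6 at 1.02 Å at the product end of the path. The optimised saddle point has H1-N6 at 1.09 Å at the transition state. The forecast of 1.30 Å for H1-N6 came out 0.21 Å too long.

Two bonds remain. The saddle point also carries C2-C9 at 2.63 Å and N1-H1 at 1.59 Å.

Lengths alone leave the electrons out, so I switch to bond orders and charges. Here bond orders are Wiberg bond orders in the IAO basis and charges are IAO charges. The two new bonds stand as C2-C9 with a bond order of 0.28 at the transition state and H1-N6 with a bond order of 0.68. The two breaking bonds stand as C5-C2 with a bond order of 0.36 and N1-H1 with a bond order of 0.22. The two bonds that change order stand as C5-N1 with a bond order of 1.63 and C9-N6 with a bond order of 1.47.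

Charge moves as well. Partner A has taken up 0.17 e of charge at the transition state, and partner B has given up 0.17 e of charge at the transition state. I look at the migrating carbon next. The path opens with C2 with a charge of -0.24 e at the reactant end of the path, and the saddle point has C2 with a charge of -0.44 e at the transition state.

How far has each bond come? C2-C9 has covered 28% of the way to its product bond order, and H1-N6 has covered 75% of the way to its product bond order. On the breaking side, C5-C2 has covered 63% of the way to its product bond order, and N1-H1 has covered 78% of the way to its product bond order. For the moving hydrogen, N1-H1 and H1-N6 are about equally far along at the transition state. Over all four, the four forming and breaking bonds have made 61% of their change in bond order on average at the transition state, with a synchronicity of 0.82 at the transition state. As for the place of the saddle point on the path, the blind forecast that the transition state would be central does not hold: the transition state is late.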